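Study notes, one radical step. Drawn: `c1(cc(OC)c(OC)c(OC)c1)[C:6](=[CH2:4])c1cscc1.[C:7](C)(C)C>>c1(c(cc(cc1OC)[C:6]([CH2:4][C:7](C)(C)C)c1ccsc1)OC)OC`. On the substrate, C6 carries two aryl groups, a thienyl ring and a trimethoxyphenyl ring, while C4 is the methylene end, with two hydrogens and no other group. C7 is the radical centre of the tert-butyl radical and bears three methyl groups. In kind, the step is an addition of a carbon radical at the methylene end of a vinyl arene. Which bonds change? C4-C7 forms. C4-C6 drops to a single bond. In the product the radical centre is drawn on C6, between the same two rings, and C4 is a methylene linking C6 to the new tert-butyl group.

Open questions for the transition state: how close are C4 and C7 there? How far has C4-C6 stretched from its length in the substrate, and how does that compare with its length in the product? The optimised structure has C4-C7 at 2.35 Å in the transition structure. Across the three structures, C4 and C6 show C4-C6 of length 1.33 Å at the reactant end of the path, a C4-C6 distance of 1.36 Å in the transition state and a C4-C6 distance of 1.50 Å in the path's last minimum.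

Now the energy: how high is the barrier for this addition? For the energies, gas-phase free energy (low modes treated after Grimme, at 298 K and 1 atm) is meant, counted from the partners' complex. The origin of both geometries and energies is a neural network potential named OrbMol v2. The addition of the tert-butyl radical at C4 comes with a 6.4 kcal/mol barrier. Where does the step end? The step as drawn has a -23.7 kcal/mol reaction energy from start to end of the path. The start is one located arrangement of the partners, in one conformer, which need not be the lowest. The potential mimics ωB97M-V with def2-TZVPD.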